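Question: what barrier and what transition state belong to the rearrangement `C[C:6](=O)[CH2:1][CH:7](N)[CH:9]=O>>C[C:6](=O)[CH:7](N)[CH2:1][CH:9]=O`?

The forecaster thought that the acetyl and formyl groups would trade places along the chain. It reasoned that two single bonds would migrate in opposite directions in a single concerted event.

The drawn structures fix the atoms. C6 is the acetyl carbon, bonded to the methyl group and the carbonyl oxygen. C9 is the formyl carbon, C7 carries the amino group, and C1 is the methylene carbon. Between reactant and product, C1-C6 breaks and C7-C9 breaks, while C7-C6 forms and C1-C9 forms. Two bonds form and two break.

The forecaster reasoned that such an exchange should have no low-lying orbital pathway. It expected each migrating carbon to pass through a geometry with long, weak partial bonds to two carbons. The forecaster thought that the electron count in the four-membered ring would be that of a forbidden arrangement. It expected the carbonyl groups to help by accepting density into their carbon-oxygen pi systems. It also expected the amino group on C7 to donate into the developing electron deficiency at that carbon. The forecaster concluded that these effects would soften the cost and would leave it in place.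

For the geometry, the forecaster expected C1-C6 and C7-C6 to be stretched to similar lengths at the transition state. It expected C7-C6 to be the longer of the two because that bond would have to accommodate the amino-bearing carbon. The forecaster reasoned that reactant and product should lie close in energy because the two groups would only trade partners. It concluded that the transition state should be central.

The calculation begins with the bonds at C6. In the transition state C1, C6, C7 and C9 form a ring of four atoms. The old bond at C6 appears as C1-C6 at 1.52 Å at the reactant end of the path, then as C1-C6 at 1.65 Å at the transition state. The forecast of 2.15 Å for C1-C6 is 0.50 Å longer than the calculated value. For the new bond at C6, the path shows C7-C6 at 1.53 Å at the product end of the path and C7-C6 at 1.73 Å at the transition state. The forecast of 2.20 Å for C7-C6 is 0.47 Å longer than the calculated value.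

The formyl carbon C9 goes through the same exchange on the other side. Its old bond has C7-C9 at 1.52 Å at the reactant end of the path and C7-C9 at 1.76 Å at the transition state. Its new bond has C1-C9 at 1.51 Å at the product end of the path and C1-C9 at 1.68 Å at the transition state.

The next question is the height of the climb. Unless something else is named, an energy here is an electronic energy at B3LYP-D3(BJ)/def2-SVP in the gas phase, and a barrier is counted from the minimum at the reactant end of the path. One value for the climb is a 90.4 kcal/mol barrier in electronic energy above the minimum at the reactant end of the path at M06-2X/def2-TZVP//B3LYP-D3(BJ)/def2-SVP in the gas phase. A second value is a 93.7 kcal/mol barrier in electronic energy above the minimum at the reactant end of the path at ωB97M-V/def2-TZVP//B3LYP-D3(BJ)/def2-SVP in the gas phase. A third value is a 90.3 kcal/mol barrier in electronic energy above the minimum at the reactant end of the path at B3LYP-D3(BJ)/def2-SVP in the gas phase. The blind forecast of 62.0 kcal/mol for the barrier in electronic energy above the minimum at the reactant end of the path at B3LYP-D3(BJ)/def2-SVP in the gas phase lies 28.3 kcal/mol under the calculated value.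

The remaining question is how far each bond has come. By bond order is meant the Wiberg bond order in the IAO basis, by charge the IAO charge. For the new bonds the optimised structure has C7-C6 with a bond order of 0.56 at the transition state and C1-C9 with a bond order of 0.65. For the old bonds it has C7-C9 with a bond order of 0.53 and C1-C6 with a bond order of 0.68. In terms of progress, C7-C6 stands at 60% of its change in bond order, and C1-C9 stands at 64% of its change in bond order. On the side of the old bonds, C7-C9 stands at 45% of its change in bond order, and C1-C6 stands at 31% of its change in bond order. At the transition state, C1-C9 is further along than C1-C6. On average the four forming and breaking bonds stand at 50% of their change in bond order at the transition state. The blind forecast that the transition state would be central holds: the transition state is central.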